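`COC[N:5]=[N+:7]=[N-:3].COC(=O)O[CH:9]=[C:1](C)C`

I start with the azide. It carries a methoxymethyl group on N5, and N3 is its terminal nitrogen. Now the alkene. C9 bears the carbonate oxygen and one hydrogen, and C1 bears two methyl groups. I write the step down: `COC[N:5]=[N+:7]=[N-:3].COC(=O)O[CH:9]=[C:1](C)C>>COC[N:5]1[N:7]=[N:3][C:1](C)(C)[C@@H:9]1OC(=O)OC`. Two bonds form: N5-C9 and N3-C1. The ring that closes has five atoms.

The step drawn here, read from left to right, is a 1,3-dipolar cycloaddition of an azide to an alkene.

What would a forecaster make of these structures? The forecaster reasoned that the azide was unactivated. The forecaster judged that the carbonate oxygen would be a weaker donor than a plain alkoxy group because the carbonyl would share its lone pair. The forecaster expected a modest electronic push on the barrier. The forecaster thought that the two methyl groups on C1 and the methoxymethyl group beside the carbonate would nudge the barrier up. For the whole step, the forecaster reasoned that two pi bonds would be traded for two sigma bonds, so the step should be clearly downhill. The forecaster argued that the two methyl groups and the lost conjugation of carbonate and alkene would trim the gain.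

Now I need a number. The setting, unless another is named: electronic energy, ωB97M-V/def2-TZVP//B3LYP-D3(BJ)/def2-SVP, the gas phase, with a barrier measured from the separated molecules. The calculation gives a 19.7 kcal/mol barrier at ωB97M-V/def2-TZVP//B3LYP-D3(BJ)/def2-SVP in the gas phase, in electronic energy, above the separated molecules. The blind forecast of 22.0 kcal/mol for the barrier in electronic energy above the separated molecules at ωB97M-V/def2-TZVP//B3LYP-D3(BJ)/def2-SVP in the gas phase lies 2.3 kcal/mol over the calculated value.

I go through the kinds of energy one at a time. Zero-point energy comes first, and I get a 20.9 kcal/mol barrier at ωB97M-V/def2-TZVP//B3LYP-D3(BJ)/def2-SVP in the gas phase, in electronic energy with zero-point energy, above the separated molecules. Enthalpy brings a 20.2 kcal/mol barrier at ωB97M-V/def2-TZVP//B3LYP-D3(BJ)/def2-SVP in the gas phase, in enthalpy, above the separated molecules. Free energy comes next, and I read a 34.9 kcal/mol barrier at ωB97M-V/def2-TZVP//B3LYP-D3(BJ)/def2-SVP in the gas phase, in free energy (harmonic, 1 atm), above the separated molecules.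

Grimme's treatment of low modes puts each vibration's entropy between that of a harmonic oscillator and that of a free rotor, closer to the rotor the softer the vibration, and it leaves zero-point energy and enthalpy harmonic. That treatment brings a 35.3 kcal/mol barrier at ωB97M-V/def2-TZVP//B3LYP-D3(BJ)/def2-SVP in the gas phase, in free energy (low modes after Grimme, 1 atm), above the separated molecules. The standard state is my final switch, and the harmonic case stands at a 33.1 kcal/mol barrier at ωB97M-V/def2-TZVP//B3LYP-D3(BJ)/def2-SVP in the gas phase, in free energy (harmonic, 1 M), above the separated molecules. The low-mode case then stands at a 33.4 kcal/mol barrier at ωB97M-V/def2-TZVP//B3LYP-D3(BJ)/def2-SVP in the gas phase, in free energy (low modes after Grimme, 1 M), above the separated molecules.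

So far I have counted from the separated molecules. The other zero is the complex. From there I find a 24.7 kcal/mol barrier at ωB97M-V/def2-TZVP//B3LYP-D3(BJ)/def2-SVP in the gas phase, in electronic energy, above the complex of the two partners. That zero also carries a 27.1 kcal/mol barrier at ωB97M-V/def2-TZVP//B3LYP-D3(BJ)/def2-SVP in the gas phase, in free energy (low modes after Grimme, 1 atm), above the complex of the two partners.

Where does the step lead? The path has a -29.9 kcal/mol reaction energy at ωB97M-V/def2-TZVP//B3LYP-D3(BJ)/def2-SVP in the gas phase, in electronic energy, between the minima at the two ends of the path. It also carries a -24.0 kcal/mol reaction energy at B3LYP-D3(BJ)/def2-SVP in the gas phase, in electronic energy, between the minima at the two ends of the path. The two sides show a -39.3 kcal/mol reaction energy at ωB97M-V/def2-TZVP//B3LYP-D3(BJ)/def2-SVP in the gas phase, in electronic energy, between the separate, relaxed molecules of the two sides. The blind forecast of -30.0 kcal/mol for the reaction energy in electronic energy between the separate, relaxed molecules of the two sides at ωB97M-V/def2-TZVP//B3LYP-D3(BJ)/def2-SVP in the gas phase lies 9.3 kcal/mol over the calculated value.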